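The forecaster thought first of a small fused bicycle that should collapse to a flat five-membered heterocycle. I start from the same drawing. The reactant is `[H]/N=C/[C:1]12O[C:4]1(C)[CH:9]=[CH:5]2`. C1 and C4 are the two bridgeheads. An oxygen spans them, so a three-membered ring stands on one side. C5 and C9 carry the double bond of a four-membered ring on the other side. The imine group sits on C1 and the methyl group on C4. The product is `[H]/N=C/[c:1]1o[c:4](C)[cH:9][cH:5]1`. Only C1-C4 breaks. The two substituents stay where they are.

Now the forecast, as I understand it. The forecaster reasoned that opening both small rings and reaching the furan should release a great deal of energy. It reasoned that such a release should push the transition state toward the reactant side. The central bond was therefore expected to be stretched only moderately at the top, with the new ring expected to be still unflattened. The forecaster argued that an orbital-symmetry penalty should keep the barrier from vanishing. It thought that the oxygen bridge would weaken the central bond. It reasoned that positive character developing at C1 and C4 would be steadied by the oxygen, the imine group and the methyl group, but it was mistaken about the imine, which is bound through carbon and is an electron acceptor. The forecaster concluded that the barrier should lie below that of an all-carbon analogue.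

That is the forecast. I turn to the calculation and take one question at a time.

What kind of path is it? In the calculation, the path has a single stage. The saddle point carries a single imaginary frequency of 841i cm-1. I accept that and move on to the geometry.

How long is the breaking bond? The optimised structures have C1-C4 at 1.48 Å at the reactant end of the path and C1-C4 at 1.97 Å at the transition state. On that length, the forecast of 1.98 Å for C1-C4 came out 0.01 Å too long, which counts as a hit.

A length alone does not tell me what remains of the bond. I need bond orders and charges, and a convention for them: the bond orders are of Wiberg's kind, in the IAO basis and the charges are IAO charges, at B3LYP-D3(BJ)/def2-SVP. The saddle point shows a C1-C4 bond order of 0.30 at the transition state. Around the ring I find a C1-C5 bond order of 1.06, a C5-C9 bond order of 1.73 and a C4-C9 bond order of 0.99.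

Next the charges on the two bridgeheads. I look at each atom at both places on the path. The analysis puts 0.17 e on C1 at the reactant end of the path and -0.03 e on C1 at the transition state. The other bridgehead carries 0.22 e on C4 at the reactant end of the path and 0.44 e on C4 at the transition state. The forecast that positive character would develop holds for C4 but not for C1.

How far along is the central bond at the top? By bond order, C1-C4 has covered 75% of the way to its product bond order. The blind forecast that the transition state would be early does not hold: the transition state is late.

Now the energies. I fix the convention before I quote any: what follows is electronic energy at M06-2X/def2-TZVP on geometries from B3LYP-D3(BJ)/def2-SVP in the gas phase wherever nothing else is named, with each barrier counted from the minimum at the reactant end of the path. From end to end the step has a reaction energy in electronic energy between the minima at the two ends of the path at M06-2X/def2-TZVP//B3LYP-D3(BJ)/def2-SVP in the gas phase that comes to -67.3 kcal/mol.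

How high is the climb? I check two other levels on the way. One of them yields a 30.2 kcal/mol barrier in electronic energy above the minimum at the reactant end of the path at B3LYP-D3(BJ)/def2-SVP in the gas phase. Another yields a 33.8 kcal/mol barrier in electronic energy above the minimum at the reactant end of the path at ωB97M-V/def2-TZVP//B3LYP-D3(BJ)/def2-SVP in the gas phase. The value I keep for this step is a 34.4 kcal/mol barrier in electronic energy above the minimum at the reactant end of the path at M06-2X/def2-TZVP//B3LYP-D3(BJ)/def2-SVP in the gas phase. The blind forecast of 15.0 kcal/mol for the barrier in electronic energy above the minimum at the reactant end of the path at M06-2X/def2-TZVP//B3LYP-D3(BJ)/def2-SVP in the gas phase came out 19.4 kcal/mol too low.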